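Take the groups on and next to the reacting atoms first, and read them off the drawing: `CC[C:7](CC(F)F)([CH2:6]C)[S@:1](C)=[O:3]>>CC/[C:7](CC(F)F)=[CH:6]/C.C[S:1][OH:3]`. As drawn, from left to right, this step is a sulfoxide syn elimination. What sits on C7? You find three carbon groups and S1: two ethyl groups and a difluoroethyl group, whose end carbon carries both fluorine atoms. And C6? It is the methylene carbon of one of those ethyl groups, bearing H6, a second hydrogen and a methyl group. S1 carries a methyl group and O3, drawn with a double bond, and it is a stereocentre as drawn.

What stands on the product side? You get two molecules. One is the alkene `C/[CH:6]=[C:7](/CC)CC(F)F`, with C6 carrying its methyl group and one hydrogen, and C7 carrying an ethyl group and the difluoroethyl group. The other is the small molecule `C[S:1][OH:3]`, a chain of methyl group, S1, O3 and H6.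

Which bonds change? H6 passes from C6 to O3: the H6-C6 bond breaks and the H6-O3 bond forms. The C7-S1 bond breaks as well, and C6-C7 rises to a double bond. The sulfur-oxygen bond, drawn double on the left, is drawn single on the right.

Each reaction energy is taken between the separate, relaxed molecules of the two sides; the geometries come from B3LYP-D3(BJ)/def2-SVP and stay the same at both levels; the energies are electronic, in the gas phase. This step's reaction energy is 12.4 kcal/mol at M06-2X/def2-TZVP and 14.0 kcal/mol at ωB97M-V/def2-TZVP: the reaction energy shifts by +1.6 kcal/mol. Among the 121 steps counted for this class, the median shift is +1.9 kcal/mol and eight of ten fall between +1.5 kcal/mol and +2.4 kcal/mol; this step is not among those counted; it lies inside that span. For a further step of this class, its reaction energy at M06-2X/def2-TZVP plus 1.9 kcal/mol stands for the one at ωB97M-V/def2-TZVP, give or take 0.5 kcal/mol, that span's farthest reach from its median; it is the shift's spread that the margin measures: how near either level comes to the true value is another matter. On this step: 12.4 kcal/mol plus 1.9 kcal/mol gives 14.3 kcal/mol; at ωB97M-V/def2-TZVP the calculation gives 14.0 kcal/mol; the two values lie 0.3 kcal/mol apart, inside the margin; without the median shift the two values lie 1.6 kcal/mol apart.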